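Question: how high is the barrier of the cycloaddition `CC(=O)O/[CH:7]=[CH:1]/[CH:2]=[CH2:8].N#C[CH:4]=[CH2:9]>>CC(=O)O[C@H:7]1[CH:1]=[CH:2][CH2:8][C@H:4](C#N)[CH2:9]1`, and how does the figure depend on how it is quoted?

Start from the structures as drawn. In the diene `[CH2:8]=[CH:2]/[CH:1]=[CH:7]/OC(C)=O` the acetoxy group sits on C7 through its oxygen, while the other terminus, C8, is an unsubstituted methylene end. In the dienophile `[CH2:9]=[CH:4]C#N` the cyano group sits on C4, and C9 is a methylene end. C8-C4 forms and C7-C9 forms, so a cyclohexene closes. C2-C1 rises to a double bond, while C8-C2, C1-C7 and C4-C9 each drop to a single bond. At the transition state the reacting atoms make a ring of six atoms, and the arrangement is exo.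

The forecaster reasoned that cycloadditions of this kind have a familiar range of barriers in gas-phase electronic energy. It reasoned that an acetoxy group on one partner and a cyano group on the other should activate the pair moderately, so the barrier should lie somewhat under that range. The forecaster argued that trading two pi bonds for two sigma bonds should release a great deal of energy.

Before any figure, the convention: energies are given in electronic energy at ωB97M-V/def2-TZVP//B3LYP-D3(BJ)/def2-SVP in the gas phase, unless something else is named, and a barrier is counted from the separated molecules. For the exo saddle point the calculation gives a barrier of 18.5 kcal/mol in electronic energy above the separated molecules at ωB97M-V/def2-TZVP//B3LYP-D3(BJ)/def2-SVP in the gas phase. The blind forecast of 20.5 kcal/mol for the barrier in electronic energy above the separated molecules at ωB97M-V/def2-TZVP//B3LYP-D3(BJ)/def2-SVP in the gas phase lies 2.0 kcal/mol over the calculated value and counts as a hit. The product side comes with a reaction energy in electronic energy between the separate, relaxed molecules of the two sides at ωB97M-V/def2-TZVP//B3LYP-D3(BJ)/def2-SVP in the gas phase that comes to -48.3 kcal/mol. On that quantity, the blind forecast of -39.0 kcal/mol for the reaction energy in electronic energy between the separate, relaxed molecules of the two sides at ωB97M-V/def2-TZVP//B3LYP-D3(BJ)/def2-SVP in the gas phase lies 9.3 kcal/mol over the calculated value.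

Now the kind of energy. With zero-point energy included one obtains a barrier of 20.5 kcal/mol in electronic energy with zero-point energy above the separated molecules at ωB97M-V/def2-TZVP//B3LYP-D3(BJ)/def2-SVP in the gas phase. The next kind is a barrier of 19.5 kcal/mol in enthalpy above the separated molecules at ωB97M-V/def2-TZVP//B3LYP-D3(BJ)/def2-SVP in the gas phase. The free energy of activation is the difference in free energy between the saddle point and the chosen starting point, thermal and entropic terms included. Here it appears as a barrier of 33.5 kcal/mol in free energy (harmonic, 1 atm) above the separated molecules at ωB97M-V/def2-TZVP//B3LYP-D3(BJ)/def2-SVP in the gas phase. Another treatment of the low modes leads to a barrier of 34.0 kcal/mol in free energy (low modes after Grimme, 1 atm) above the separated molecules at ωB97M-V/def2-TZVP//B3LYP-D3(BJ)/def2-SVP in the gas phase. Changing the standard state as well leaves a barrier of 32.1 kcal/mol in free energy (low modes after Grimme, 1 M) above the separated molecules at ωB97M-V/def2-TZVP//B3LYP-D3(BJ)/def2-SVP in the gas phase.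

Next the level of theory: on the geometries optimised at B3LYP-D3(BJ)/def2-SVP, the saddle point's and those of the minima on both sides, the barrier in electronic energy above the separated molecules in the gas phase comes to 12.4 kcal/mol at B3LYP-D3(BJ)/def2-SVP, 15.9 kcal/mol at B3LYP-D3(BJ)/def2-TZVP, 17.5 kcal/mol at M06-2X/def2-TZVP, 19.4 kcal/mol at ωB97X-D/def2-TZVP and 18.5 kcal/mol at ωB97M-V/def2-TZVP. As one shift among these, set against B3LYP-D3(BJ)/def2-SVP, ωB97X-D/def2-TZVP//B3LYP-D3(BJ)/def2-SVP raises the barrier, counted from the separated molecules, by 7.0 kcal/mol, both in electronic energy in the gas phase.

Finally the medium. Going from the gas phase to a conductor-like polarizable continuum model of toluene at B3LYP-D3(BJ)/def2-SVP, in electronic energy, moves the barrier, counted from the separated molecules, by 0.1 kcal/mol, which counts as about the same. Going from the gas phase to a conductor-like polarizable continuum model of acetonitrile at B3LYP-D3(BJ)/def2-SVP, in electronic energy, moves the barrier, counted from the separated molecules, by 0.1 kcal/mol, which counts as about the same.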